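Before any energy, what can the drawing alone tell us? Take the 3-pyridyl member, `[CH:4]1=[CH:7][C@H:2](c2cccnc2)[O:6]1`. It is a four-membered ring of O6, C2, C7 and C4, with a double bond between C4 and C7. C4 and C7 each carry one hydrogen, and C2 carries one hydrogen and the 3-pyridyl group. The change is written out in `c1cncc([C@H:2]2[CH:7]=[CH:4][O:6]2)c1>>c1cncc(/[CH:2]=[CH:7]\[CH:4]=[O:6])c1`. O6-C2 breaks, O6-C4 rises to a double bond, C7-C2 rises to a double bond, and C4-C7 drops to a single bond. The open chain that results, `[O:6]=[CH:4]/[CH:7]=[CH:2]\c1cccnc1`, has C4 as its carbonyl carbon.

All seven members share these atoms and these bond changes. What differs is the group on C2, which stands directly on the carbon that parts from O6. Three members place a six-membered aromatic ring there: the 3-pyridyl member, the 4-chlorophenyl member `Clc1ccc([C@H:2]2[CH:7]=[CH:4][O:6]2)cc1` and the 4-bromophenyl member `Brc1ccc([C@@H:2]2[CH:7]=[CH:4][O:6]2)cc1`. In the two phenyl rings the halogen lies para to the bond to C2, away from the reacting atoms. The remaining four are open groups. The trimethylsilyl member `C[Si](C)(C)[C@H:2]1[CH:7]=[CH:4][O:6]1` binds silicon to C2, the fluoro member `F[C@H]1C=CO1` binds a single fluorine, the trifluoromethyl member `FC(F)(F)[C@@H]1C=CO1` binds a carbon with three fluorines, and the bromo member `Br[C@@H]1C=CO1` binds a single bromine.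

What would one predict from this alone? The forecaster pictured a stretched, polarized bond with partial positive charge on C2. It reasoned that the group on C2 would decide the barrier. Groups able to give electron density to that carbon should lower it. The forecaster judged that fluoro would give the lowest barrier of all, as a small group and the strongest lone-pair donor. The aryl groups were expected to help by conjugation with the forming double bond. The 4-bromophenyl member should come next on account of its slightly greater polarizability, and the 4-chlorophenyl member should stand just above it. The electron-poor 3-pyridyl ring was expected to conjugate less well and to sit above both. The forecaster thought that bromo would come after the aryl groups because its lone pairs would be more diffuse. Trimethylsilyl was expected to offer only weak help and to stand above bromo. The trifluoromethyl group should pull electron density away from C2 and should give the highest barrier of the seven.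

To test any of this, a yardstick has to be fixed. Unless something else is named, an energy here is an electronic energy at ωB97M-V/def2-TZVP on geometries from B3LYP-D3(BJ)/def2-SVP in the gas phase, and a barrier is counted from the reactant at its lowest located minimum.

Now the seven barriers. The blind forecast that the barriers would rise in the order the fluoro member, the 4-bromophenyl member, the 4-chlorophenyl member, the 3-pyridyl member, the bromo member, the trimethylsilyl member and the trifluoromethyl member does not hold: in rising order of the barrier in electronic energy above the reactant at its lowest located minimum at ωB97M-V/def2-TZVP//B3LYP-D3(BJ)/def2-SVP in the gas phase: the trimethylsilyl member, 26.6 kcal/mol; the 4-bromophenyl member, 29.3 kcal/mol, and the 4-chlorophenyl member, 29.3 kcal/mol, and the 3-pyridyl member, 29.5 kcal/mol, about the same; the trifluoromethyl member, 33.0 kcal/mol, and the fluoro member, 33.5 kcal/mol, about the same; the bromo member, 35.2 kcal/mol.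

How wide is that spread? The calculation spans a range of 8.6 kcal/mol between the lowest and the highest value of the barrier in electronic energy above the reactant at its lowest located minimum at ωB97M-V/def2-TZVP//B3LYP-D3(BJ)/def2-SVP in the gas phase in the series. Beside it stands a range of 6.7 kcal/mol between the lowest and the highest value of the barrier in electronic energy above the reactant at its lowest located minimum at B3LYP-D3(BJ)/def2-SVP in the gas phase in the series.

Where on the way from ring to chain does the saddle point stand? The transition state is central in all seven members.

That leaves open what the breaking bond looks like there, member by member. For that bond, in rising order of the length of O6-C2 at the transition state: the trifluoromethyl member, 1.99 Å, and the trimethylsilyl member, 2.01 Å, about the same; the bromo member, 2.05 Å, and the fluoro member, 2.05 Å, and the 3-pyridyl member, 2.07 Å, and the 4-bromophenyl member, 2.08 Å, and the 4-chlorophenyl member, 2.08 Å, about the same.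

Does that distance go along with the barrier?

Among the seven members, in six of the nine pairs that differ in both, the lower barrier in electronic energy above the reactant at its lowest located minimum at ωB97M-V/def2-TZVP//B3LYP-D3(BJ)/def2-SVP in the gas phase goes with the shorter O6-C2 distance at the transition state, in the other three with the longer: the two do not go one way together; in eight further pairs the barrier differs though that distance does not.

The next quantity needs a convention: bond orders are Wiberg bond orders in the IAO basis, at B3LYP-D3(BJ)/def2-SVP.

How far has O6-C2 come at the transition state? Among the three ring-bearing groups, O6-C2 stands at 56% of its change in bond order at the transition state of the 3-pyridyl member, O6-C2 stands at 57% of its change in bond order at the transition state of the 4-chlorophenyl member and O6-C2 stands at 57% of its change in bond order at the transition state of the 4-bromophenyl member. For two of the open groups, O6-C2 stands at 46% of its change in bond order at the transition state of the trimethylsilyl member and O6-C2 stands at 54% of its change in bond order at the transition state of the fluoro member. For the other two, O6-C2 stands at 48% of its change in bond order at the transition state of the trifluoromethyl member and O6-C2 stands at 51% of its change in bond order at the transition state of the bromo member.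

One thing remains to be asked: what does each opening yield from start to finish? For the pyridine ring the calculation arrives at a reaction energy of -22.9 kcal/mol in electronic energy between the separate, relaxed molecules of the two sides at ωB97M-V/def2-TZVP//B3LYP-D3(BJ)/def2-SVP in the gas phase for the 3-pyridyl member. Next stands a reaction energy of -22.5 kcal/mol in electronic energy between the separate, relaxed molecules of the two sides at ωB97M-V/def2-TZVP//B3LYP-D3(BJ)/def2-SVP in the gas phase for the 4-chlorophenyl member. With bromine in place of chlorine on the phenyl ring comes a reaction energy of -22.5 kcal/mol in electronic energy between the separate, relaxed molecules of the two sides at ωB97M-V/def2-TZVP//B3LYP-D3(BJ)/def2-SVP in the gas phase for the 4-bromophenyl member. Silicon on C2 goes with a reaction energy of -25.4 kcal/mol in electronic energy between the separate, relaxed molecules of the two sides at ωB97M-V/def2-TZVP//B3LYP-D3(BJ)/def2-SVP in the gas phase for the trimethylsilyl member. A lone fluorine there stands at a reaction energy of -21.4 kcal/mol in electronic energy between the separate, relaxed molecules of the two sides at ωB97M-V/def2-TZVP//B3LYP-D3(BJ)/def2-SVP in the gas phase for the fluoro member. Three fluorines on a carbon attached to C2 come with a reaction energy of -21.0 kcal/mol in electronic energy between the separate, relaxed molecules of the two sides at ωB97M-V/def2-TZVP//B3LYP-D3(BJ)/def2-SVP in the gas phase for the trifluoromethyl member. For bromine directly on C2 the computed value is a reaction energy of -23.9 kcal/mol in electronic energy between the separate, relaxed molecules of the two sides at ωB97M-V/def2-TZVP//B3LYP-D3(BJ)/def2-SVP in the gas phase for the bromo member.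

Does the reaction energy go along with the barrier here?

Among the seven members, in twelve of the sixteen pairs that differ in both, the lower barrier in electronic energy above the reactant at its lowest located minimum at ωB97M-V/def2-TZVP//B3LYP-D3(BJ)/def2-SVP in the gas phase goes with the lower reaction energy between the separate, relaxed molecules of the two sides, in the other four with the higher; in one further pair the barrier differs though the reaction energy does not.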